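On seeing `C[C:2](C)=[N+:9]([O-:3])[CH:5]=O` beside `C[C:2](C)=[N:9][O:3][CH:5]=O`, the forecaster thought of an acyl shift across the nitrogen-oxygen bond. In the drawn structures the formyl carbon C5 is attached to the positively charged N9, and the negatively charged O3 sits on that same nitrogen. C5-N9 breaks and C5-O3 forms, and the product carries no formal charges. N9 and O3 stay bonded to each other throughout, so the reacting atoms C5, N9 and O3 close a ring of three atoms at the transition state.

The forecaster reasoned that a cramped three-membered arrangement would cost energy. It reasoned further that the carbonyl group would give up part of its conjugation on the way. Against this, the forecaster argued that the oxide oxygen should act as a good internal nucleophile toward an electrophilic carbonyl carbon. The forecaster held that the cancelling of the adjacent formal charges would keep the climb within reach. From these opposing effects a barrier neither trivial nor prohibitive was expected.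

On geometry, the forecaster assumed that the step would release much energy on going from the charge-separated reactant to the neutral product. The forecaster inferred that the transition state should therefore look like the reactant. The bond from C5 to nitrogen was expected to be stretched only somewhat beyond a normal single bond. The new bond from C5 to oxygen was expected to be still long.

Now the calculation. For the bonding analysis, the charges are IAO charges and the bond orders are of Wiberg's kind, in the IAO basis, at B3LYP-D3(BJ)/def2-SVP. The path starts with C5-N9 at 1.47 Å at the reactant end of the path. At the saddle point the calculation gives C5-O3 at 1.68 Å and C5-N9 at 1.61 Å at the transition state. The migrating carbon is held there by a bond order of 0.51 for C5-O3 and a bond order of 0.60 for C5-N9. Expressed as progress along the path, on average the two forming and breaking bonds stand at 40% of their change in bond order. The charge on the oxide oxygen goes from -0.54 e on O3 at the reactant end of the path to -0.40 e on O3 at the transition state. The path ends with C5-O3 at 1.36 Å at the product end of the path.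

For the energies, what follows is electronic energy at ωB97M-V/def2-TZVP on geometries from B3LYP-D3(BJ)/def2-SVP in the gas phase wherever nothing else is named, with each barrier counted from the minimum at the reactant end of the path. The calculation gives an 18.3 kcal/mol barrier in electronic energy above the minimum at the reactant end of the path at ωB97M-V/def2-TZVP//B3LYP-D3(BJ)/def2-SVP in the gas phase. For the whole step it gives a reaction energy of -21.1 kcal/mol in electronic energy between the minima at the two ends of the path at ωB97M-V/def2-TZVP//B3LYP-D3(BJ)/def2-SVP in the gas phase.

The verdicts can be taken item by item. On the height of the climb, the blind forecast of 28.0 kcal/mol for the barrier in electronic energy above the minimum at the reactant end of the path at ωB97M-V/def2-TZVP//B3LYP-D3(BJ)/def2-SVP in the gas phase came out 9.7 kcal/mol too high. On the forming bond, the blind forecast of 1.92 Å for C5-O3 at the transition state came out 0.24 Å too long. On the breaking bond, the forecast of 1.78 Å for C5-N9 came out 0.17 Å too long. On the place of the saddle point along the path, the blind forecast that the transition state would be early does not hold: the saddle point is central.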